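How does this amide react with formaldehyde in a single step, and how high is the barrier?

Start with the ring of atoms in which the bonds change: at the saddle point of `C[CH:6](C)[C:2](=O)[NH2:3].[O:1]=[CH2:4]>>C[CH:6](C)[CH2:4][OH:1].O=[C:2]=[NH:3]` it holds six reacting atoms. What changes in this step is this: a carbon-carbon bond forms, a hydrogen-oxygen bond forms, a carbon-carbon bond breaks, a hydrogen-nitrogen bond breaks, a carbon-nitrogen single bond becomes a double bond and a carbon-oxygen double bond becomes a single bond; the class of this step holds steps that start from two molecules, taken from a public data set and computed anew, that share one pattern of such changes with it. The sorting looks at the changing bonds and at which of them share an atom, at nothing beyond in the molecules; the members hold up to 10 non-hydrogen atoms.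

Now look at each molecule. One is isobutyramide, a primary amide. Its carbonyl carbon C2 bears a doubly bonded oxygen, the nitrogen N3 and the carbon C6. C6 carries two methyl groups and one hydrogen, which makes it the central carbon of an isopropyl group. N3 carries two hydrogens, and one of them is named H3. The other molecule is formaldehyde, whose carbon C4 bears two hydrogens and a double bond to O1.

At the saddle point, the atoms of the ring run C6, C2, N3, H3, O1, C4, and C4 stands next to C6 again. On the carbon side, C6-C2 breaks and C6-C4 forms. On the hydrogen side, H3-N3 breaks and O1-H3 forms. C4-O1 drops to a single bond, and N3-C2 rises to a double bond. The products are isobutanol, whose C4 now bears the isopropyl group and a hydroxyl group, and isocyanic acid, whose C2 now bears two double bonds and whose N3 bears one hydrogen.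

Measured from the separated molecules, the two barriers share one level, B3LYP-D3(BJ)/def2-SVP, which also gave geometries and harmonic frequencies; each gas counts as ideal, 1 atm, 298.15 K; in this class two molecules meet at the saddle point. A free energy of activation holds more than the electronic barrier: the changes in zero-point energy and thermal enthalpy, and the entropy change times minus the temperature. This step has an electronic barrier of 66.6 kcal/mol; in free energy it stands at 78.5 kcal/mol: a correction of +11.9 kcal/mol. Two molecules become one unit at the saddle point, so free motion turns into vibration: the entropy term alone comes to +13.8 kcal/mol. +11.3 kcal/mol is the median correction over 92 of the class's steps, and +9.6 kcal/mol to +12.6 kcal/mol holds four in five of them; the step told here lies inside that range. On a further step of the class add 11.3 kcal/mol to the electronic barrier and keep a margin of 1.7 kcal/mol: that held in at least four of five counted steps. On this step the rule predicts 77.9 kcal/mol, the calculation finds 78.5 kcal/mol, 0.6 kcal/mol away, inside the margin. B3LYP-D3(BJ)/def2-SVP puts this step's electronic barrier too low: on the same geometries ωB97M-V/def2-TZVP gives 75.0 kcal/mol.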